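I begin with what the forecaster had. It saw the structures, the bonds that change, the level and the medium. It saw no number of the calculation: no energy, no length, no bond order. I stand in the same place and read the drawing.

`N#Cc1cccc[c:5]1[N+:8]#[C-:4]>>N#Cc1cccc[c:5]1[C:4]#[N:8]`

The step drawn here, read from left to right, is a rearrangement of an isocyanide to a nitrile.

What stands where? On the left, the ring carbon C5 carries the isocyano group through N8. C4 is the terminal carbon of that group, with a formal negative charge, and N8 bears a formal positive charge. On the right, C5 carries C4, N8 is the terminal atom, and the formal charges are gone. The link C4-N8 is drawn as a triple bond on both sides. A cyano group sits on the ring carbon next to C5, and it is drawn alike on both sides. So C5-C4 forms and C5-N8 breaks.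

Now the forecaster's route. The forecaster pictured the ring sliding across the carbon-nitrogen triple bond. It pictured C5 bridging N8 and C4 at the transition state, with the triple bond kept. It reasoned that the ring could stabilize this bridge by taking up electron density. The forecaster argued that the cyano group should raise the barrier slightly over that of the unsubstituted parent, since C5 should be partly electron-deficient at the transition state. It judged that the effect of one such group would be modest. The forecaster concluded that the barrier would sit slightly above the parent's.

The geometry came next. The forecaster expected a roughly symmetric saddle point. C5 would stand about equally distant from N8 and C4. C5-C4 would still be long there, and C5-N8 would be stretched well beyond its normal length. The forecaster reasoned that the cyclic geometry would place the transition state at the middle of the path. It concluded that the transition state would be central.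

Now the calculation, and the height comes first. I need a convention for any energy. The level is ωB97M-V/def2-TZVP//B3LYP-D3(BJ)/def2-SVP in the gas phase, the energies are given in electronic energy and a barrier is counted from the reactant at its lowest located minimum, unless something else is named. How high is the climb from the reactant? I go through the levels in turn and finish on the one just named.

Keeping the structures of the saddle point and of the minima on both sides as B3LYP-D3(BJ)/def2-SVP gave them, the barrier in electronic energy above the reactant at its lowest located minimum in the gas phase is 42.3 kcal/mol at B3LYP-D3(BJ)/def2-SVP, 38.0 kcal/mol at M06-2X/def2-TZVP, 38.0 kcal/mol at PBE0-D3(BJ)/def2-TZVP, 39.2 kcal/mol at ωB97X-D/def2-TZVP and 37.3 kcal/mol at ωB97M-V/def2-TZVP. The blind forecast of 39.0 kcal/mol for the barrier in electronic energy above the reactant at its lowest located minimum at ωB97M-V/def2-TZVP//B3LYP-D3(BJ)/def2-SVP in the gas phase proved 1.7 kcal/mol too high, which counts as a hit.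

Where does the product lie? Next comes a reaction energy of -19.0 kcal/mol at ωB97M-V/def2-TZVP//B3LYP-D3(BJ)/def2-SVP in the gas phase, in electronic energy, between the reactant and the product, each at its lowest located minimum.

Does a surrounding medium move the height of the saddle point? I try a continuum of each kind of solvent, one at a time. Going from the gas phase to the SMD (solvation model based on density) continuum model of acetonitrile at B3LYP-D3(BJ)/def2-SVP, in electronic energy, moves the barrier, counted from the reactant at its lowest located minimum, by 0.2 kcal/mol: the two values count as about the same. Going from the gas phase to the SMD (solvation model based on density) continuum model of toluene at B3LYP-D3(BJ)/def2-SVP, in electronic energy, moves the barrier, counted from the reactant at its lowest located minimum, by 0.1 kcal/mol: the two values count as about the same.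

That closes the energies. I turn to the geometry, and I fix the ends of the path so that the middle has something to be read against. The reactant joins the ring to the isocyano group with C5-N8 at 1.38 Å at the reactant end of the path. The product joins the ring to the cyano carbon with C5-C4 at 1.43 Å at the product end of the path.

Then the saddle point between those ends. The optimised structure has C5-C4 at 1.63 Å at the transition state. The forecast of 1.85 Å for C5-C4 proved 0.22 Å too long. On the side of the breaking bond I find C5-N8 at 1.76 Å. The forecast of 1.80 Å for C5-N8 proved 0.04 Å too long, which counts as a hit.

Lengths leave one question open: how far have the bonds come? The charges are IAO charges and the bond orders are of Wiberg's kind, in the IAO basis, at B3LYP-D3(BJ)/def2-SVP. The saddle point carries C5-C4 with a bond order of 0.68 at the transition state and C5-N8 with a bond order of 0.47. The carbon-nitrogen unit shows C4-N8 with a bond order of 2.35.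

Now I set those orders against the two ends of the path. C5-C4 stands at 62% of its change in bond order, and C5-N8 stands at 57% of its change in bond order. I take the pair as one. On average the two forming and breaking bonds stand at 59% of their change in bond order. The pair has a synchronicity of 0.96 at the transition state. Along the path the bonds change in one stage. The blind forecast that the transition state would be central holds: the transition state is central.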